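Look at the reaction as drawn, and start with what sits on the reacting atoms: `[CH-:5]=[N+:6]=[CH2:2].N[CH:3]=O>>N[C:3](=O)[CH2:2][N:6]=[CH2:5]`. The steps of one class all share one pattern of changing bonds between the same elements; in this step a carbon-carbon bond forms, a carbon-hydrogen bond forms, a carbon-hydrogen bond breaks and a carbon-nitrogen double bond becomes a single bond; the members are steps that start from two molecules, taken from a public data set and computed anew. The class takes in which changing bonds share an atom and leaves out all else in a structure; in size the members go up to 9 non-hydrogen atoms.

What are the two molecules? The one on the left is a chain of three heavy atoms, C5, N6 and C2, joined by two double bonds. C5 bears one hydrogen and the formal negative charge, N6 bears the formal positive charge and nothing beyond its two carbons, and C2 is a methylene end with two hydrogens. The partner is formamide. Its C3 carries an amino group, a doubly bonded oxygen and the hydrogen H3.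

Which bonds change? Two bonds form and one breaks. C2-C3 forms, joining the methylene end to the carbon of formamide. C3-H3 breaks, and C5-H3 forms, giving H3 to the other end of the chain. C2-N6 drops to a single bond. And what is new in the product, `[CH2:5]=[N:6][CH2:2][C:3](N)=O`? C3 now bears C2 in place of H3, C2 stands between C3 and N6, and C5 is a methylene end with two hydrogens, doubly bonded to N6. Neither formal charge is left in the drawing.

Both barriers count from the separated molecules, at B3LYP-D3(BJ)/def2-SVP, with geometries and harmonic frequencies of that level, as ideal gases at 298.15 K and 1 atm each; in this class two molecules meet at the saddle point. The Gibbs free energy of activation is the electronic barrier plus the changes in zero-point energy and thermal enthalpy, plus the entropy term, which is minus the temperature times the change in entropy. For this step the calculation gives 23.0 kcal/mol in electronic energy and 33.8 kcal/mol in free energy: its correction is +10.8 kcal/mol. Taken alone the entropy term amounts to +12.1 kcal/mol; joining two freely moving molecules into one unit at the saddle point trades translation and rotation for vibration. 47 steps of the class are counted: their median correction is +9.7 kcal/mol, and four of five run from +8.0 kcal/mol to +11.7 kcal/mol; this step's correction lies inside that range. To estimate a further step of this class, add 9.7 kcal/mol to its electronic barrier and expect to be within 2.0 kcal/mol, as for at least four in five counted steps. For this step the sum is 32.7 kcal/mol, the computed barrier 33.8 kcal/mol: a gap of 1.1 kcal/mol, inside the margin.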